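The forecaster thought first of a sigmatropic shift on seeing `CC(C)C/[CH:6]=[CH:9]\[O:8][CH2:1]/[CH:4]=[CH:7]/C` set beside `CC(C)C[C@@H:6]([C@@H:7](C)[CH:4]=[CH2:1])[CH:9]=[O:8]`. The drawn structures allow that reading to be followed atom by atom. In the reactant, O8 links the methylene carbon C1 to the vinyl carbon C9. C9 is doubly bonded to C6, which bears the isobutyl group, and C1 is joined to C4, which is doubly bonded to the methyl-bearing C7. In the product, C6-C7 is a new bond, O8-C1 is lost, C6-C9 and C4-C7 have dropped to single bonds, C9 has become the carbon of an aldehyde and C1 the end of a vinyl group. The six labelled atoms make up the ring in which all of this happens, and the path under discussion is the chair.

On the barrier, the forecaster reasoned that the alkyl groups on C6 and C7 would make the joining of these two carbons somewhat harder than in an unsubstituted ether. It also reasoned that the same groups should stabilise whatever partial character develops at the two termini. The forecaster judged that these two influences would roughly cancel, and it expected a barrier like that of an unactivated rearrangement of this type. On the geometry, the forecaster argued that the lone pairs of O8 should stabilise the fragment that is being released, so that the breaking of the ether bond would run further than the making of the carbon-carbon bond. It therefore expected a long distance between C6 and C7 at the saddle point. The distance between O8 and C1 was expected to be stretched while the bond would still persist in part. With one bond thought to be remote from its final length and the other thought to be about midway, the forecaster concluded that the transition state would be central.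

The calculated geometry can be taken bond by bond. The new carbon-carbon bond ends with C6-C7 at 1.56 Å at the product end of the path, and the optimised saddle point has C6-C7 at 2.43 Å at the transition state. For this distance, the forecast of 2.25 Å for C6-C7 is 0.18 Å shorter than the calculated value. The ether bond starts with O8-C1 at 1.42 Å at the reactant end of the path, and the same saddle point places O8-C1 at 2.00 Å at the transition state. The forecast of 1.95 Å for O8-C1 is 0.05 Å shorter than the calculated value and counts as a hit.

Distances alone leave open how the bonding is distributed around the ring, and here a convention is needed: the bond orders are of Wiberg's kind, in the IAO basis and the charges are IAO charges, at B3LYP-D3(BJ)/def2-SVP. The analysis of the saddle point assigns a C6-C7 bond order of 0.28 at the transition state and an O8-C1 bond order of 0.38. The four remaining bonds of the ring are described by a C9-O8 bond order of 1.42 and a C1-C4 bond order of 1.43, alongside a C6-C9 bond order of 1.47 and a C4-C7 bond order of 1.49. Expressed as progress, C6-C7 stands at 30% of its change in bond order, while O8-C1 stands at 59% of its change in bond order. In the calculation the path has a single stage, and the two forming and breaking bonds have made 45% of their change in bond order on average at the transition state. As to where the saddle point lies on the path, the blind forecast that the transition state would be central holds: the saddle point is central.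

The charges give a further view of the same structure. The oxygen goes from O8 with a charge of -0.34 e at the reactant end of the path to O8 with a charge of -0.43 e at the transition state. The methylene carbon goes from C1 with a charge of -0.03 e at the reactant end of the path to C1 with a charge of -0.14 e at the transition state.

The energies remain, and their convention is stated once: what follows is electronic energy with zero-point energy at ωB97M-V/def2-TZVP on geometries from B3LYP-D3(BJ)/def2-SVP in the gas phase wherever nothing else is named, with each barrier counted from the reactant at its lowest located minimum. The rearrangement as a whole comes with a -15.9 kcal/mol reaction energy in electronic energy with zero-point energy between the separate, relaxed molecules of the two sides at ωB97M-V/def2-TZVP//B3LYP-D3(BJ)/def2-SVP in the gas phase. The medium was probed with continuum models, and going from the gas phase to a conductor-like polarizable continuum model of acetonitrile at B3LYP-D3(BJ)/def2-SVP, in electronic energy, lowers the barrier, counted from the reactant at its lowest located minimum, by 1.3 kcal/mol. For the other solvent examined, going from the gas phase to the SMD (solvation model based on density) continuum model of toluene at B3LYP-D3(BJ)/def2-SVP, in electronic energy, moves the barrier, counted from the reactant at its lowest located minimum, by 0.0 kcal/mol, which counts as about the same. What is shown about the choice of functional is limited to single points on one set of geometries: one of them yields a 23.7 kcal/mol barrier in electronic energy with zero-point energy above the reactant at its lowest located minimum at B3LYP-D3(BJ)/def2-TZVP//B3LYP-D3(BJ)/def2-SVP in the gas phase. A second functional yields a 29.5 kcal/mol barrier in electronic energy with zero-point energy above the reactant at its lowest located minimum at ωB97X-D/6-311+G(d,p)//B3LYP-D3(BJ)/def2-SVP in the gas phase. The reference value for this case is a 30.6 kcal/mol barrier in electronic energy with zero-point energy above the reactant at its lowest located minimum at ωB97M-V/def2-TZVP//B3LYP-D3(BJ)/def2-SVP in the gas phase. Against that number, the blind forecast of 27.5 kcal/mol for the barrier in electronic energy with zero-point energy above the reactant at its lowest located minimum at ωB97M-V/def2-TZVP//B3LYP-D3(BJ)/def2-SVP in the gas phase lies 3.1 kcal/mol under the calculated value.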